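`CC1(O)C[C:9](C)(N)[C:5]1(C)[OH:1]`

Four atoms make up the ring of reacting atoms at the saddle point of this step, C9, C5, O1 and H1, and the step as drawn is `CC1(O)C[C:9](C)(N)[C:5]1(C)[OH:1]>>CC(O)(C[CH:9](C)N)[C:5](C)=[O:1]`. This step is classed by the bonds that change in it: a carbon-hydrogen bond forms, a carbon-carbon bond breaks, a hydrogen-oxygen bond breaks and a carbon-oxygen single bond becomes a double bond; the other members are steps that start from one molecule, taken from two public data sets and computed anew, that share this pattern. For the class it counts which bonds change and which of them share an atom, nothing else in the molecule; no member has more than 10 non-hydrogen atoms.

Reading the drawing, for my own later use. The reactant is a saturated carbocycle with four ring carbons. Going round from C5: next comes C9, then a methylene carbon, then an unlabelled carbon that closes back onto C5. C5 carries a methyl group and the hydroxyl group of O1, whose hydrogen is H1. C9 carries a methyl group and an amino group. The unlabelled ring carbon carries a methyl group and a hydroxyl group of its own. C5 and C9 are ring neighbours, and neither bears a hydrogen in the reactant. Both molecules are neutral as drawn.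

Now the changes, all in the same step. The ring bond C9-C5 breaks. The O1-H1 bond breaks, and the C9-H1 bond forms. The C5-O1 bond rises to a double bond.

What is new in the product is an open chain with a ketone at C5, which now bears O1 as its carbonyl oxygen, a methyl group and the hydroxyl-bearing carbon. C9 now bears the former H1, its methyl group, its amino group and the methylene carbon.

The two barriers are taken from the minimum at the reactant end of the path; one level serves throughout, B3LYP-D3(BJ)/def2-SVP in the gas phase, for geometries and harmonic frequencies too; in this class one molecule passes through the saddle point. The energy that vibrations keep at absolute zero, the zero-point energy, differs between starting point and saddle point: that difference is added to the electronic barrier. This step's barrier is 72.0 kcal/mol in electronic energy and 67.6 kcal/mol with zero-point energy: a correction of -4.4 kcal/mol. Among 191 steps of this class the correction runs from -5.7 kcal/mol to -3.9 kcal/mol in four cases of five, with -4.9 kcal/mol as its median; the step told here lies inside that range. On a further step of the class take 4.9 kcal/mol off the electronic barrier and keep a margin of 1.0 kcal/mol: that held in at least four of five counted steps. Here: 67.1 kcal/mol with the median correction, 67.6 kcal/mol by the calculation: 0.5 kcal/mol apart, inside the margin.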